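What can be trusted before any calculation? Only what is drawn. Which groups stand on the reacting atoms of `C[C:3]1=[N+:4]([O-:6])CCC1`? C3 sits in a ring of five atoms, carries a methyl group and is doubly bonded to N4. N4 bears O6, with a formal positive charge on N4 and a formal negative charge on O6. The partner `COCC[C:7]#[CH:1]` has a carbon-carbon triple bond between C7 and C1. C1 carries one hydrogen, and C7 carries a chain of two methylene groups that ends in a methoxy group.

What has to be known next? The pairing. C3 and O6 are the two ends that must bind to the triple bond, and each can meet either C1 or C7. The path named substituted carbon at oxygen is `C[C:3]1=[N+:4]([O-:6])CCC1.COCC[C:7]#[CH:1]>>COCC[C:7]1=[CH:1][C@@:3]2(C)CCC[N:4]2[O:6]1`. There C3-C1 forms and O6-C7 forms, and the carbon bearing the chain ends up on oxygen. The path named substituted carbon at carbon is `C[C:3]1=[N+:4]([O-:6])CCC1.COCC[C:7]#[CH:1]>>COCC[C:7]1=[CH:1][O:6][N:4]2CCC[C@@:3]21C`. There C3-C7 forms and O6-C1 forms, and the carbon bearing the chain ends up on C3. In either product C3-N4 drops to a single bond, C1-C7 drops to a double bond, and C3, N4, O6, C1 and C7 close a ring of five atoms.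

Can anything be argued from the structures alone? The forecaster reasoned that the chain on C7 would polarise the triple bond and that C1 would bear the larger coefficient in the orbital that C3 attacks. It reasoned that a bond from C3 to C7 would press the chain against the methyl group on C3. It reasoned that a bond from C3 to C1 would place only a hydrogen there. The forecaster expected that the substituted carbon at oxygen path would have the lower barrier.

Unless something else is named, barriers are counted from the separated molecules and given in electronic energy, in the gas phase, at ωB97M-V/def2-TZVP//B3LYP-D3(BJ)/def2-SVP. The blind forecast that the substituted carbon at oxygen path would have the lower barrier does not hold: the barrier in electronic energy above the separated molecules at ωB97M-V/def2-TZVP//B3LYP-D3(BJ)/def2-SVP in the gas phase on the substituted carbon at carbon path, 14.0 kcal/mol, and that on the substituted carbon at oxygen path, 13.6 kcal/mol, are about the same.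

What stands behind those two heights? The saddle points come next, and in both of them the reacting atoms form a ring of five atoms. How far apart are the atoms that must bond? One optimised structure has lengths of 2.17 Å for C3-C1 and 2.12 Å for O6-C7 at the transition state of the substituted carbon at oxygen path. The rival structure has lengths of 2.26 Å for C3-C7 and 2.01 Å for O6-C1 at the transition state of the substituted carbon at carbon path.

Then the plain question of the gap between the two paths. The barrier in electronic energy above the separated molecules at ωB97M-V/def2-TZVP//B3LYP-D3(BJ)/def2-SVP in the gas phase of the substituted carbon at oxygen path and that of the substituted carbon at carbon path lie 0.4 kcal/mol apart, which counts as about the same. What does that gap allow one to say? The substituted carbon at oxygen path and the substituted carbon at carbon path lie too close to name a winner.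

The sceptic can still ask whether the two saddle points differ in kind. Lengths leave open how far the bonding has gone, and that needs bond orders. The bond orders are of Wiberg's kind, in the IAO basis, at B3LYP-D3(BJ)/def2-SVP. How much of the change in bonding is done at the saddle points? The mean share of their change in bond order that the two forming bonds have made at the transition state of the substituted carbon at carbon path, 33%, and that at the transition state of the substituted carbon at oxygen path, 32%, are about the same. Where on the path do they stand? The transition state is early in both paths. Do the two forming bonds of each path keep pace with each other? The synchronicity at the transition state of the substituted carbon at carbon path, 0.97, is larger than that at the transition state of the substituted carbon at oxygen path, 0.90. Taking one pair of bonds by itself, at the transition state of the substituted carbon at carbon path, O6-C1 and C3-C7 are about equally far along.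

What of the far end of each path, once the ring is closed? The reaction energy in electronic energy between the separate, relaxed molecules of the two sides at ωB97M-V/def2-TZVP//B3LYP-D3(BJ)/def2-SVP in the gas phase on the substituted carbon at carbon path, -45.4 kcal/mol, is higher than that on the substituted carbon at oxygen path, -47.9 kcal/mol.

One question remains: how far does the pair of barriers hang on the method? The barrier in electronic energy above the separated molecules at B3LYP-D3(BJ)/def2-SVP in the gas phase on the substituted carbon at carbon path, 8.5 kcal/mol, is higher than that on the substituted carbon at oxygen path, 7.2 kcal/mol.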